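The bonds to be made in `Fc1c(F)c(F)c([C:9]#[N+:2][S-:4])c(F)c1F.FC(F)(F)[C:1]#[CH:7]>>Fc1c(F)c(F)c(-[c:9]2[n:2][s:4][cH:7][c:1]2C(F)(F)F)c(F)c1F` are C9-C1 and S4-C7; no bond is broken outright, and the two triple bonds C9-N2 and C1-C7 of the reactants stay on as bonds of the new ring. As drawn, from left to right, this step is a 1,3-dipolar cycloaddition of a nitrile sulfide to an alkyne. One reactant, `Fc1c(F)c(F)c([C:9]#[N+:2][S-:4])c(F)c1F`, holds a three-atom unit in which C9 is triply bonded to N2 and N2 is singly bonded to S4. As drawn, N2 carries a formal positive charge and S4 a formal negative charge. C9 bears a pentafluorophenyl ring, a six-membered carbon ring with a fluorine atom on each of the five positions that remain once the link to C9 is counted. The other reactant, `[CH:7]#[C:1]C(F)(F)F`, is a terminal alkyne whose triple bond joins C1 and C7. C1 bears the trifluoromethyl group and C7 bears one hydrogen atom. Each new bond joins an end of the three-atom unit to an end of the alkyne: C9 meets C1, the carbon with the trifluoromethyl group, and S4 meets C7, the carbon with the hydrogen. The middle atom N2 takes part in neither new bond. Every fluorine atom stays on its own carbon, outside the bonds that change, and the two reactants combine with no atom leaving. The product, `Fc1c(F)c(F)c(-[c:9]2[n:2][s:4][cH:7][c:1]2C(F)(F)F)c(F)c1F`, holds one new five-membered ring, made up of C9, N2, S4, C7 and C1, and carries neither formal charge. On this ring C9 bears the pentafluorophenyl ring, C1 the trifluoromethyl group and C7 its hydrogen, while N2 and S4 bear no substituent. Both barriers are electronic energies in the gas phase, counted from the complex of the two partners, on geometries from B3LYP-D3(BJ)/def2-SVP. The two molecules first bind to a complex that lies 9.7 kcal/mol below them at B3LYP-D3(BJ)/def2-SVP; from the separated molecules the saddle point stands at 1.7 kcal/mol: the barriers here count from the complex, where the climb starts. One caution: in a basis of this size each partner borrows the other's basis functions once the two are close, which lowers the complex and the transition state by a few kcal/mol against the separated molecules (basis-set superposition). From B3LYP-D3(BJ)/def2-SVP to ωB97M-V/def2-TZVP this step's barrier goes from 11.4 kcal/mol to 12.8 kcal/mol: by +1.4 kcal/mol. Eight of ten of the 363 steps of its class computed alike show a move between +0.8 kcal/mol and +3.1 kcal/mol, with a median of +2.1 kcal/mol: this step lies inside that span. Add the class's median to a barrier at B3LYP-D3(BJ)/def2-SVP: in eight of ten or more of these steps the sum lay within 1.3 kcal/mol of the barrier at ωB97M-V/def2-TZVP; on a next step of the class allow for as much. On this step itself 11.4 kcal/mol with the median added gives 13.5 kcal/mol, 0.7 kcal/mol from the 12.8 kcal/mol at ωB97M-V/def2-TZVP: within that allowance; without the median added the miss is 1.4 kcal/mol; this step is itself among the 363 steps counted.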